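What happens when pyridine meets chlorocyclohexane in this step, and how high is its barrier?

Let us begin with the drawing, because it already tells you a good deal: `c1cc[n:6]cc1.C1CC[CH:5]([Cl:3])CC1>>c1cc[n+:6]([CH:5]2CCCCC2)cc1.[Cl-:3]`. The ring of chlorocyclohexane has six atoms, all of them carbon. Pyridine is also a ring of six atoms, one of them nitrogen. On the left, C5 carries Cl3, one hydrogen and two ring carbons. N6 sits between two ring carbons and carries no hydrogen. On the right of the arrow, N6 carries the cyclohexane ring and a formal positive charge, and Cl3 stands alone as chloride. So N6-C5 forms and C5-Cl3 breaks.

As drawn, from left to right, this step is a Menshutkin-type alkylation of an azine at nitrogen by an alkyl halide.

Before any numbers, think about what a forecaster made of these structures. The forecaster reasoned that a cation at C5 would find no support from the neighbouring atoms. It concluded that the path would run in one stage through a single transition state. The forecaster thought that chloride would leave only moderately well; it argued that the lone pair of N6 would bind weakly at the outset. It expected both points to push the barrier up. The forecaster reasoned that separating the charges would pay only once the new bond had formed some way, so it expected a late transition state. It assumed that the two bonds would change together along the path.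

Now we can turn to the calculation. What follows is electronic energy at B3LYP-D3(BJ)/ma-def2-SVP (with p functions on hydrogen) in a conductor-like polarizable continuum model of acetonitrile wherever nothing else is named, with each barrier counted from the complex of the two partners; the geometries were optimised in that medium too. Bond orders are Wiberg bond orders in the IAO basis.

Begin with N6-C5 and C5-Cl3 on the climb: at 24% of the stretch of the path in which the bonds change the electronic energy at B3LYP-D3(BJ)/ma-def2-SVP (with p functions on hydrogen) in a conductor-like polarizable continuum model of acetonitrile is 14.1 kcal/mol above the complex of the two partners, with N6-C5 at 2.58 Å (bond order 0.07), C5-Cl3 at 2.33 Å (0.56).

Where does the transition state lie? The transition state lies at 44% of the stretch of the path in which the bonds change. The blind forecast that the transition state would be late does not hold: the two forming and breaking bonds have made 46% of their change in bond order at the transition state, on average: by that measure (under 40% early, over 60% late) it is central; where it lies on the way, in per cent of the stretch, is another measure.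

How high is the barrier itself? One answer from the calculation is a barrier of 25.2 kcal/mol in electronic energy above the complex of the two partners at ωB97M-V/def2-TZVP//B3LYP-D3(BJ)/ma-def2-SVP (with p functions on hydrogen) in a conductor-like polarizable continuum model of acetonitrile. The path's own energies give a barrier of 17.1 kcal/mol in electronic energy above the complex of the two partners at B3LYP-D3(BJ)/ma-def2-SVP (with p functions on hydrogen) in a conductor-like polarizable continuum model of acetonitrile. The blind forecast of 27.0 kcal/mol for the barrier in electronic energy above the complex of the two partners at B3LYP-D3(BJ)/ma-def2-SVP (with p functions on hydrogen) in a conductor-like polarizable continuum model of acetonitrile was 9.9 kcal/mol too high.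

In what order do the two bonds change? C5-Cl3 is half changed at 32% of the stretch of the path in which the bonds change, and N6-C5 is half changed at 63% of that stretch. The blind forecast that the two bonds would change together along the path does not hold: along the path N6-C5 lags behind C5-Cl3.

As for the shape of the path, the forecast that the path would run in one stage holds: the path has a single stage.

Look again at N6-C5 and C5-Cl3: at 98% of the stretch of the path in which the bonds change the electronic energy at B3LYP-D3(BJ)/ma-def2-SVP (with p functions on hydrogen) in a conductor-like polarizable continuum model of acetonitrile is 3.9 kcal/mol below the complex of the two partners, with N6-C5 at 1.68 Å (bond order 0.82), C5-Cl3 at 3.19 Å (0.02). The point at 98% of that stretch is not the path's end: its energy stands 20.5 kcal/mol above the minimum at the product end of the path. The calculation gives a reaction energy of -24.4 kcal/mol in electronic energy between the minima at the two ends of the path at B3LYP-D3(BJ)/ma-def2-SVP (with p functions on hydrogen) in a conductor-like polarizable continuum model of acetonitrile. With the geometries unchanged, a better level, ωB97M-V/def2-TZVP, gives this step a reaction energy of -16.8 kcal/mol.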